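A: On seeing `c1(ccc(cc1)-[c:7]1[n:9][n:4][c:2]([n:10][n:5]1)C)C(=O)Nc1nc(c2nc(c(CC)nc2n1)CC)N.[CH:8]1CC[CH:6]=1>>c12c(nc(NC(=O)c3ccc([C@@:7]45[N:5]=[N:10][C@:2]([N:4]=[N:9]4)(C)[C@H:8]4CC[C@H:6]45)cc3)nc1nc(CC)c(n2)CC)N` the forecaster pictured the tetrazine ring as an electron-poor diene acting through C2 and C7. The forecaster pictured C6-C8 of the cyclobutene as the alkene partner.

B: The drawing shows a cycloaddition of an alkene to a tetrazine, as far as the bicycle that still holds nitrogen.

B: In the drawn product C7 is bonded to C6 and C2 is bonded to C8. What information did the forecaster have?

A: The forecaster was shown the structures, the bonds that change, the method and what was asked, and no number.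

B: What would it make of the cyclobutene?

A: The forecaster reasoned that the cyclobutene had no donor groups to help it. Its small ring should make it more reactive than a simple alkene. The forecaster judged the tetrazine only moderately activated.

B: And the groups on that ring?

A: The methyl group on C2 should donate slightly. The aryl group on C7 should lose part of its conjugation as C7 pyramidalises. The forecaster concluded that the remote heteroaryl tail should have little direct effect. From these points the forecaster guessed one value for the barrier.

B: How would the two new bonds compare?

A: The forecaster expected the two ends of the tetrazine to behave differently. The forecaster reasoned that conjugation to the aryl ring and hindrance should make C7 resist pyramidalisation longer. C2, with only its small methyl group, should bond more readily. So C2-C8 should be a little shorter than C7-C6, and the forecaster guessed a length for each.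

B: Now the calculation. On what footing does it stand?

A: The measure is gas-phase electronic energy, from the two partners' complex. The geometries and energies were taken from a neural network potential named OrbMol v2. The potential was fitted to ωB97M-V/def2-TZVPD. A small network taught on related steps at the potential's target DFT level corrected both geometries and energies.

B: How high is the climb?

A: The calculation finds a barrier that comes to 15.1 kcal/mol. The blind guess of 19.0 kcal/mol for the barrier turned out 3.9 kcal/mol too high. The start is one located arrangement of the partners, in one conformer, which need not be the lowest.

B: And the energy of the step as a whole?

A: Next comes a -23.3 kcal/mol reaction energy between the minima at either end.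

B: What does the saddle point look like?

A: GFN2-xTB yielded both the charges and the Wiberg bond orders. The saddle point shows C7-C6 with a bond order of 0.28 in the transition structure and C2-C8 with a bond order of 0.32. The alkene carbons have C6-C8 with a bond order of 1.52.

B: And the six-membered ring?

A: In the drawn product N5-N10 and N4-N9 are double bonds, while C7-N5, C7-N9, N10-C2 and C2-N4 are single bonds, as is the cyclobutene's former double bond C6-C8. At the saddle point the ring holds N5-N10 with a bond order of 1.55 at the transition state and N4-N9 with a bond order of 1.54. Around C7 the calculation shows C7-N5 with a bond order of 1.23 and C7-N9 with a bond order of 1.24. Around C2 there stand N10-C2 with a bond order of 1.22 and C2-N4 with a bond order of 1.23.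

B: What are the distances of the two new bonds?

A: The product has C7-C6 at 1.55 Å at the product end of the path and a C2-C8 distance of 1.54 Å at the product end of the path. The saddle point has a C7-C6 distance of 2.18 Å. The forecast of 2.27 Å for C7-C6 proved 0.09 Å too long.

B: And the bond at the methyl end?

A: Here the saddle point has C2-C8 of length 2.11 Å at the transition state. The guess of 2.20 Å for C2-C8 ended up 0.09 Å too long.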